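`C=[C:2](C)[CH2:1][CH2:12][CH:11]=O` is the starting molecule of the first reaction, and `C[CH2:3][CH:6](N)[C:7](=O)O` is the starting molecule of the second. The molecule of the first reaction is an open chain of five carbons with an aldehyde group at one end and an alkene at the other. Its aldehyde carbon is C11, which carries one hydrogen and a double bond to oxygen. Next along the chain lie two methylene carbons, C12 and then C1. C2 is an alkene carbon: it bears a methyl group and a double bond to a terminal carbon that carries no label. The molecule of the second reaction is an amino acid with a chain of four carbons. Its carboxyl carbon C7 bears a doubly bonded oxygen and a hydroxyl group. Next to C7 lies C6, which carries the amino group and one hydrogen. Next to C6 lies the methylene carbon C3, and a methyl group ends the chain. C3 carries two hydrogens, and one of them is named H3.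

The first reaction ends as `[CH2:12]=[CH2:1]` and `C=[C:2](C)[CH:11]=O`. The small product is ethene, and the other is an unsaturated aldehyde with its alkene carbon joined directly to the aldehyde carbon. Two bonds break in the chain. Here C1-C2 breaks, and C12-C11 breaks. One new bond appears: C2-C11 forms. C1-C12 rises to a double bond. Atom by atom, C2 trades its neighbour C1 for C11, and C11 trades C12 for C2. The methyl group and the terminal double bond stay on C2, and the oxygen and the hydrogen stay on C11. The two methylene carbons leave the chain as one molecule, each with its two hydrogens. What is there at the end that was absent at the start is a double bond between those two carbons and a direct link between the alkene and the aldehyde group. The four changing bonds run round a closed loop through C1, C2, C11 and C12, and at the transition state the reacting atoms form a ring of four atoms.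

The second reaction ends as `C/[CH:3]=[CH:6]\N` and `O=[CH:7]O`. The product with the nitrogen is an enamine: an alkene with the amino group on one carbon and a methyl group on the other, drawn cis across the double bond. The other product is formic acid. Here C3-H3 breaks, and C6-C7 breaks. One new bond appears again: C7-H3 forms. C6-C3 rises to a double bond. H3 passes from C3 to C7, and C7 leaves the chain with both of its oxygens. C6 keeps its amino group and its hydrogen, and C3 keeps its methyl group and its remaining hydrogen. What is new at the end is a double bond between the amino-bearing carbon and its neighbour, and a bond from the carboxyl carbon to a hydrogen. These four changing bonds also run round a closed loop, through C3, H3, C7 and C6, and at the transition state the reacting atoms again form a ring of four atoms.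

Side by side, the two drawings share a plan of changes. In each reaction two bonds break, one bond forms and one single bond rises to a double bond. Each starting molecule is neutral and open-chained and has seven heavy atoms, and each splits into two neutral molecules. The count of double bonds goes from two to three in the first reaction and from one to two in the second. The travelling atom is a carbon in the first reaction, the aldehyde carbon, and a hydrogen in the second. The bonds cut are two carbon-carbon bonds in the first reaction, and one carbon-carbon bond and one carbon-hydrogen bond in the second. The groups differ as well: an alkene and an aldehyde group in the first reaction, an amino group and a carboxyl group in the second. Read off the two drawings, one or more of the bonds that form or break in the second reaction end at a hydrogen atom, in the first reaction none does; both start from one molecule and end as more than one; the two are paired because their electronic barriers lie within 5.0 kcal/mol, their heavy atoms within three, they share no molecule and are not of one class.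

Counting along the chains gives the bonds to hydrogen in each starting molecule. The aldehyde has ten: two on the terminal alkene carbon, three on the methyl group, two on C1, two on C12 and one on C11. The amino acid has nine: three on the methyl group, two on C3, one on C6, two on the nitrogen and one on the hydroxyl oxygen. All ten of the aldehyde's hydrogens stay on their carbons, four of them ending in ethene and six in the unsaturated aldehyde. Eight of the nine in the amino acid stay on their atoms, and H3 ends on C7.

All barriers here stand at ωB97M-V/def2-TZVP on geometries from B3LYP-D3(BJ)/def2-SVP in the gas phase; each barrier is counted from the minimum at the reactant end of the path. Zero-point and thermal terms come from a frequency calculation at B3LYP-D3(BJ)/def2-SVP, at 298.15 K. From electronic energy to free energy, the first reaction's barrier in kcal/mol reads 88.6 (electronic energy), 85.8 (zero-point energy added), 85.6 (enthalpy), 86.8 (free energy, harmonic, 1 atm), 86.4 (free energy, low modes after Grimme, 1 M). For the second reaction, in kcal/mol: 93.6 in electronic energy, 89.8 with zero-point energy, 89.5 as an enthalpy, 90.7 as a free energy (harmonic, 1 atm), 90.3 as a free energy (low modes after Grimme, 1 M).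

One drawn molecule stands to the left of the arrow in each reaction, and two drawn molecules stand to the right of it. A move of the standard state from 1 atm to 1 M changes neither free-energy barrier: one species goes in and one saddle point comes out in each reaction. The low modes' treatment after Grimme moves the first reaction's barrier by -0.4 and the second's by -0.4 kcal/mol in the last step, apart from the standard state.

The second reaction's barrier is the higher in both: by 5.0 kcal/mol in electronic energy and by 3.9 kcal/mol in free energy (low modes after Grimme, 1 M), a gap narrower by 1.1 kcal/mol. Zero-point energy changes the first reaction's barrier less the second's by +1.0, the step to enthalpy by +0.1, the step to free energy by 0.0 and the last step by 0.0 kcal/mol: +1.1 kcal/mol in all, from -5.0 kcal/mol in electronic energy to -3.9 kcal/mol in free energy (low modes after Grimme, 1 M); a plus raises the first reaction's barrier against the second's. Of the four steps zero-point energy moves the gap most; among pairs of this kind (a hydrogen at the changing bonds in one reaction alone; both from one molecule to more than one) drawn as this one is, computed alike, in which one step leads at all, it is that step in 81 of every 100. With zero-point energy the second reaction's barrier changes by -3.8 and the first reaction's by -2.8 kcal/mol: the lower step, by 1.0 kcal/mol, is the second reaction's.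

In the amino acid, C3-H3 sits on the methylene carbon between the methyl group and C6. Across both drawings, above 2,500 cm-1 the first reaction has ten modes in the reactant and ten at the saddle point, the second nine and eight; in both the first count equals the number of bonds to hydrogen atoms; in the second reaction one bond to hydrogen breaks, C3-H3, and one such mode is missing at the saddle point; in the first reaction none breaks and none is missing. Sorted into stretches of bonds to hydrogen and everything else, the first reaction's zero-point step has +0.7 from the modes above 2,500 cm-1 and -3.5 kcal/mol from all other modes together, the second's -4.4 and +0.6 kcal/mol: the part of the modes above 2,500 cm-1 is the lower in the second reaction, by 5.1 kcal/mol. For the aldehyde and the amino acid as a pair, the zero-point step is the lower where a hydrogen is among the atoms whose bonds form or break, as in 82 of 100 pairs of this kind; here every pair of the kind is counted, whichever step leads, and only the two zero-point steps are compared. The modes above 2,500 cm-1 are the stretches of the bonds to hydrogen; in the second reaction the hydrogen whose bond breaks has no such stretch at the saddle point, and that stretch's zero-point energy comes off the barrier; the modes above 2,500 cm-1 put 5.1 kcal/mol between the two zero-point steps, and all other modes together take back 4.1 kcal/mol of it.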